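Start with the drawing: `C/[N+:7]([O-:3])=[CH:1]/c1ccc(Cl)cc1.[CH:4]#[CH:5]>>C[N:7]1[O:3][CH:5]=[CH:4][C@@H:1]1c1ccc(Cl)cc1`. C1 carries one hydrogen and a para-chlorophenyl ring, and it is double-bonded to N7. N7 carries a methyl group and a formal positive charge, and O3 on N7 carries a formal negative charge. C4 and C5 carry one hydrogen each and nothing else.

The step drawn here, read from left to right, is a 1,3-dipolar cycloaddition of a nitrone to an alkyne.

C1-C4 and O3-C5 are the new bonds. C1-N7 drops to a single bond, and the triple bond between C4 and C5 ends up double in the five-membered ring of the product.

The forecaster reasoned that acetylene was a poor partner, with no activating group and frontier orbitals ill matched to the nitrone. It thought the aryl group on C1 would lose part of its conjugation on the way up, and that this would add some cost. The para chlorine should matter little, and the methyl on nitrogen should do nothing. The forecaster concluded that the unactivated alkyne would nudge the barrier upward.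

For the whole step, trading two pi bonds for two sigma bonds should release energy, and neutralizing the charge-separated dipole should add to that. The forecaster argued that the weak nitrogen-oxygen bond in the product would give some of that back, and that lost aryl conjugation would cost a little.

Unless something else is named, an energy here is an electronic energy at ωB97M-V/def2-TZVP on geometries from B3LYP-D3(BJ)/def2-SVP in the gas phase and a barrier is counted from the separated molecules.

For the saddle point, the calculation finds a barrier that comes to 15.7 kcal/mol above the separated molecules, in electronic energy at ωB97M-V/def2-TZVP//B3LYP-D3(BJ)/def2-SVP in the gas phase.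

The blind forecast of 17.0 kcal/mol for the barrier in electronic energy above the separated molecules at ωB97M-V/def2-TZVP//B3LYP-D3(BJ)/def2-SVP in the gas phase turned out 1.3 kcal/mol too high, which counts as a hit.

Next, the method. With the saddle point and the minima on both sides kept as optimised at B3LYP-D3(BJ)/def2-SVP, the barrier in electronic energy above the separated molecules in the gas phase comes to 11.7 kcal/mol at B3LYP-D3(BJ)/def2-SVP, 17.2 kcal/mol at B3LYP/6-31G(d), 17.1 kcal/mol at M06-2X/def2-TZVP and 15.7 kcal/mol at ωB97M-V/def2-TZVP.

Going from B3LYP-D3(BJ)/def2-SVP to B3LYP/6-31G(d)//B3LYP-D3(BJ)/def2-SVP, in electronic energy in the gas phase, raises the barrier, counted from the separated molecules, by 5.5 kcal/mol.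

Likewise, going from B3LYP-D3(BJ)/def2-SVP to M06-2X/def2-TZVP//B3LYP-D3(BJ)/def2-SVP, in electronic energy in the gas phase, raises the barrier, counted from the separated molecules, by 5.4 kcal/mol.

The path ends with a -41.5 kcal/mol reaction energy between the minima at the two ends of the path, in electronic energy at ωB97M-V/def2-TZVP//B3LYP-D3(BJ)/def2-SVP in the gas phase.

The geometry's own method gives a -37.2 kcal/mol reaction energy between the minima at the two ends of the path, in electronic energy at B3LYP-D3(BJ)/def2-SVP in the gas phase.

The separated molecules give a -46.7 kcal/mol reaction energy between the separate, relaxed molecules of the two sides, in electronic energy at ωB97M-V/def2-TZVP//B3LYP-D3(BJ)/def2-SVP in the gas phase.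

The blind forecast of -41.0 kcal/mol for the reaction energy in electronic energy between the separate, relaxed molecules of the two sides at ωB97M-V/def2-TZVP//B3LYP-D3(BJ)/def2-SVP in the gas phase turned out 5.7 kcal/mol too high.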